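`CO[C:8]1=[CH:5]C[CH:3]=[CH:1]1.FC(F)(F)[CH:2]=[O:7]`

Let us start with the bonds. Two new bonds are needed: C3-C2 forms, and C5-O7 forms. You can read the rest off the drawn structures. C3-C1 drops to a single bond, C8-C5 drops to a single bond, and C2-O7 drops to a single bond, while C1-C8 rises to a double bond. No bond is broken outright.

Who are the partners? One is `CO[C:8]1=[CH:5]C[CH:3]=[CH:1]1`, a five-membered carbon ring that carries a methoxy group on C8. The other is `FC(F)(F)[CH:2]=[O:7]`, an aldehyde with a trifluoromethyl group on C2. They join to give `CO[C:8]1=[CH:1][C@H:3]2C[C@@H:5]1[O:7][C@@H:2]2C(F)(F)F`, in which O7 bridges C5 and C2.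

What does the saddle point look like? The reacting atoms form a ring of six atoms there, and the approach is exo. The saddle point and the minima on both sides were optimised at B3LYP-D3(BJ)/def2-SVP; every other level you will hear about is a single point on those structures.

Now the open questions. How high is the barrier of this step? And what does a change of level do to that number?

You need a convention before any energy is named: barriers are counted from the separated molecules; unless something else is named they are given in electronic energy, in the gas phase, at B3LYP-D3(BJ)/def2-SVP.

Take the shifts one level at a time, beginning with the level that shares its functional name with the geometry's own. Set against B3LYP-D3(BJ)/def2-SVP, B3LYP/6-31G(d)//B3LYP-D3(BJ)/def2-SVP raises the barrier, counted from the separated molecules, by 5.7 kcal/mol, both in electronic energy in the gas phase (this shift includes the effect of dropping the dispersion correction). Next in line is a different functional name with the same basis set name as the one you just heard. Set against B3LYP-D3(BJ)/def2-SVP, M06-2X/6-31G(d)//B3LYP-D3(BJ)/def2-SVP raises the barrier, counted from the separated molecules, by 1.7 kcal/mol, both in electronic energy in the gas phase. Keep that functional name and change the basis set name. Set against B3LYP-D3(BJ)/def2-SVP, M06-2X/def2-TZVP//B3LYP-D3(BJ)/def2-SVP raises the barrier, counted from the separated molecules, by 6.2 kcal/mol, both in electronic energy in the gas phase. One level remains. Set against B3LYP-D3(BJ)/def2-SVP, PBE0-D3(BJ)/def2-TZVP//B3LYP-D3(BJ)/def2-SVP raises the barrier, counted from the separated molecules, by 1.1 kcal/mol, both in electronic energy in the gas phase.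

And the barriers themselves? In the calculation, the barrier in electronic energy above the separated molecules in the gas phase, always with the saddle point and the minima on both sides as optimised at B3LYP-D3(BJ)/def2-SVP, comes to 9.5 kcal/mol at B3LYP-D3(BJ)/def2-SVP, 15.1 kcal/mol at B3LYP/6-31G(d), 11.2 kcal/mol at M06-2X/6-31G(d), 15.6 kcal/mol at M06-2X/def2-TZVP and 10.6 kcal/mol at PBE0-D3(BJ)/def2-TZVP.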